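`C1CCC([C@@H:5]([CH:3]=[CH2:4])[S:8][C:1]#[N:7])C1>>C1CCC(/[CH:5]=[CH:3]/[CH2:4][N:7]=[C:1]=[S:8])C1`

`O=[N+]([O-])c1cccc([C@H:5]([CH:3]=[CH2:4])[S:8][C:1]#[N:7])c1>>O=[N+]([O-])c1cccc(/[CH:5]=[CH:3]/[CH2:4][N:7]=[C:1]=[S:8])c1`

The two reactions drawn here belong to one class: read from left to right, each is a [3,3]-sigmatropic rearrangement of an allylic cyanate or thiocyanate to an isocyanate or isothiocyanate.

The cyclopentyl member and the 3-nitrophenyl member share one reacting framework. In each reactant, C5 is a stereocentre that carries a hydrogen, a vinyl group made of C3 and C4, and a thiocyanate group in which S8 is bonded to C1 and C1 is triply bonded to N7. The terminal carbon C4 is a methylene end. In both reactions the N7-C4 bond forms and the S8-C5 bond breaks, and the reacting atoms form a ring of six atoms at the transition state. Along that ring, C5-C3 rises to a double bond, C3-C4 drops to a single bond, C1-S8 rises to a double bond, and the N7-C1 bond is drawn triple in the reactant and double in the product. The one group that differs sits directly on C5, an atom that changes its bonding in the reaction. In the cyclopentyl member this group is a saturated five-membered carbon ring, joined to C5 through one ring carbon. In the 3-nitrophenyl member it is a benzene ring, also joined to C5 through one ring carbon, with a nitro group at the meta position of that ring. Each product is an allylic isothiocyanate whose methylene carbon C4 carries the nitrogen N7. Its trans double bond joins C3 to C5, and C5 still bears the cyclopentyl or 3-nitrophenyl group.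

The numbers compared are barriers at B3LYP-D3(BJ)/def2-SVP in the gas phase; no structure is optimised anew for the other kind of energy: geometries and harmonic frequencies are those of B3LYP-D3(BJ)/def2-SVP; the zero of both barriers is the reactant at its lowest located minimum; two barriers that lie 1.0 kcal/mol or less apart count as too close to call; the free energies are for 298.15 K, each molecule taken as an ideal gas at 1 atm.

In electronic energy, the cyclopentyl member has a barrier of 16.3 kcal/mol and the 3-nitrophenyl member one of 12.7 kcal/mol: the 3-nitrophenyl member has the lower barrier, by 3.6 kcal/mol.

In free energy one finds a barrier of 17.1 kcal/mol for the cyclopentyl member and of 12.8 kcal/mol for the 3-nitrophenyl member: the two lie 4.3 kcal/mol apart, and the 3-nitrophenyl member has the lower barrier.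

From electronic energy to free energy the cyclopentyl member's barrier moves by +0.8 kcal/mol and the 3-nitrophenyl member's by +0.1 kcal/mol; the gap, the 3-nitrophenyl member's barrier less the cyclopentyl member's, goes from -3.6 kcal/mol to -4.3 kcal/mol: a move of 0.7 kcal/mol.

Across 209 counted pairs of 152 reactions in this class, a barrier's move has a median size of 0.6 kcal/mol, a gap's move one of 0.4 kcal/mol, and eight of ten gaps move by no more than 1.1 kcal/mol; the order that is called in electronic energy, in 143 pairs, stands in free energy in 127, is turned round in none and is too close to call in 16; this pair is among those counted.

Where a further pair of the class comes in, carry the gap over from electronic energy to free energy unchanged and allow 1.1 kcal/mol, which covers eight cases of ten; a single barrier moves further, though by less than twice as much: 0.6 kcal/mol in the median against 0.4 kcal/mol; what is counted is what the change of the kind of energy does to a pair's gap, not the error of the harmonic treatment.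

This pair's gap moves by 0.7 kcal/mol, within the allowance of 1.1 kcal/mol; the pair's order holds: the 3-nitrophenyl member has the lower barrier in electronic energy and in free energy.

How often such an estimate holds was counted on some computed cases of the class; for further cases it may hold less often.

With the geometries unchanged, a better level, ωB97M-V/def2-TZVP, gives electronic barriers of 24.8 kcal/mol for the cyclopentyl member and 22.9 kcal/mol for the 3-nitrophenyl member.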